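This molecule holds a bridged bicyclic carbon cage of the bornane type and a piperazine ring, and a short ester chain joins the pair. The cage carries a pair of methyl groups on its bridge and another methyl group on a bridgehead, and the cage carbon beside that bridgehead bears the ester oxygen. Drawn out with its labels, the molecule reads `CC1(C)[C@H]2CC[C@]1(C)[C@H](OC(=O)[CH2:6][N:2]1[CH2:3][CH2:5][N:1]([CH2:7]CN)[CH2:4][CH2:8]1)C2`. The neural network potential OrbMol v2 yielded the energies and structures. From the carbonyl carbon, the methylene C6 leads to N2, and the ring then runs through C3, C5, N1, C4 and C8 before C8-N2 closes it. No bond forms or breaks: this is a piperazine ring leaving its chair. The moving part is the chain C8-C4-N1-C5-C3-N2, which takes in every ring atom. N1 holds C7, the start of an aminoethyl arm ending in a primary amine, and N2 holds C6, the link to the ester. Each ring carbon is a plain methylene, and the ester chain keeps the cage apart from the ring.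

The drawing leaves several matters open. How do the arms stand on the ring at the start? What shape does the ring reach at the end of the step? Does each nitrogen flatten on the way? How deep does the ring pucker become? What does the climb cost, and where does the end lie against the start?

In the chair, C7 on N1 is equatorial and C6 on N2 is equatorial. The ring begins as a chair and finishes as a twist-boat. The sum of the three bond angles at N1 moves from about 335° through 347° in the transition structure to about 340°. The angle sum at N2 reads 333° in the transition state, against about 335° in the chair and about 335° in the twist-boat. The total pucker of the ring reads 0.61 Å at the saddle, against 0.58 Å in the chair and 0.76 Å in the twist-boat. The potential approximates ωB97M-V in def2-TZVPD. These readings give the geometry, and the energies of the same three points follow. Barriers count from the first minimum, in gas-phase electronic energy. The path opens with a climb of 13.4 kcal/mol to the saddle point. A single initial conformer underlies the barrier. The end lies 7.9 kcal/mol above the start. The profile also carries a return barrier of 5.5 kcal/mol. The opposite chair lies beyond this step and was not calculated.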